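Look at this step with me, class: `c1ccc([C:4]#[N+:6][CH2-:9])cc1.FC(F)(F)OC[C:1]#[CH:2]>>FC(F)(F)OC[C:1]1=[CH:2][C:4](c2ccccc2)=[N:6][CH2:9]1`. The forecaster thought at once of a three-atom dipole running through N6, with C4 and C9 as its two ends.

As drawn, from left to right, this step is a 1,3-dipolar cycloaddition of a nitrile ylide to an alkyne.

Partner A is `[CH2-:9][N+:6]#[C:4]c1ccccc1`, which bears C4, N6 and C9, and partner B is `[CH:2]#[C:1]COC(F)(F)F`, which bears C1 and C2. You can read the rest off the drawing. Two bonds form, C4-C2 and C9-C1. The product is drawn with a five-membered ring that keeps the phenyl group.

How high should the barrier be? The forecaster pictured a strongly nucleophilic dipole with its frontier orbital largely on C9, but was probably mistaken to place it there, since the nucleophilic end of such a nitrile ylide is usually the nitrile carbon, C4. It reasoned that an alkyne with an electron-poor trifluoromethoxymethyl substituent should be a reasonably good acceptor, so the barrier should be low.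

What about the two forming bonds? The forecaster reasoned that C9, which it had taken for the nucleophilic end, would favour C9-C1. It also argued that C2 would be a bare terminal carbon easy for C4 to reach, whereas C1 would carry the substituent. Those two pulls were thought to oppose each other, so the forecaster expected two bonds of comparable length, with C4-C2 marginally the shorter.

And the transition state? The forecaster reasoned that a strongly exothermic step should place it early.

Now you open the calculation. Which pair of frontier orbitals lies closer? The gap from the HOMO of partner A to the LUMO of partner B at B3LYP-D3(BJ)/def2-SVP, 5.5 eV, is smaller than the gap from the HOMO of partner B to the LUMO of partner A at B3LYP-D3(BJ)/def2-SVP, 6.4 eV.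

You need one convention before any energy. What follows is electronic energy at PBE0-D3(BJ)/def2-TZVP on geometries from B3LYP-D3(BJ)/def2-SVP in the gas phase wherever nothing else is named, with each barrier counted from the separated molecules.

Now bend the partners into their saddle-point shapes and let them meet: what does the bookkeeping say? The 7.9 kcal/mol of electronic energy to distort partner A, the 5.6 kcal/mol of electronic energy to distort partner B and the electronic interaction energy of -11.3 kcal/mol between them add up to the barrier of 2.2 kcal/mol in electronic energy above the separated molecules at B3LYP-D3(BJ)/def2-SVP in the gas phase.

How high is the barrier across the methods you might pick? Keeping the structures of the saddle point and of the minima on both sides as B3LYP-D3(BJ)/def2-SVP gave them, the barrier in electronic energy above the separated molecules in the gas phase is 2.2 kcal/mol at B3LYP-D3(BJ)/def2-SVP, 6.4 kcal/mol at B3LYP/6-31G(d), 3.6 kcal/mol at M06-2X/6-31G(d), 4.8 kcal/mol at ωB97X-D/def2-SVP and 2.6 kcal/mol at PBE0-D3(BJ)/def2-TZVP. The blind forecast of 10.0 kcal/mol for the barrier in electronic energy above the separated molecules at PBE0-D3(BJ)/def2-TZVP//B3LYP-D3(BJ)/def2-SVP in the gas phase was 7.4 kcal/mol too high.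

Across the whole step, the calculation has a -102.4 kcal/mol reaction energy in electronic energy between the separate, relaxed molecules of the two sides at PBE0-D3(BJ)/def2-TZVP//B3LYP-D3(BJ)/def2-SVP in the gas phase.

Now to the geometry of the saddle point, a structure with a single imaginary frequency of 248i cm-1. Take the bond to the terminal carbon: the optimised structure has C4-C2 at 2.40 Å at the transition state. The forecast of 2.30 Å for C4-C2 was 0.10 Å too short, which counts as a hit.

Turn to the bond at the substituted carbon, and you find C9-C1 at 2.64 Å. The forecast of 2.38 Å for C9-C1 was 0.26 Å too short.

For scale, the product has C4-C2 at 1.48 Å at the product end of the path and C9-C1 at 1.51 Å.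

How far have the bonds come? You need a measure for that, and the bond orders are of Wiberg's kind, in the IAO basis and the charges are IAO charges, at B3LYP-D3(BJ)/def2-SVP. The saddle point carries a bond order of 0.21 for C4-C2 at the transition state and a bond order of 0.16 for C9-C1. C4-C2 has covered 19% of the way to its product bond order, and C9-C1 has covered 15% of the way to its product bond order. The two forming bonds have made 17% of their change in bond order on average.

What does the charge do? Partner A has given up 0.14 e of charge at the transition state, and partner B has taken up 0.14 e of charge at the transition state.

And the path as a whole? Along the path the bonds change in one stage, and along the path C4-C2 and C9-C1 change together.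

So where on that path does the saddle point sit? The blind forecast that the transition state would be early holds: the saddle point is early.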